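`CCOc1ccc([C:2]2=[CH:1][C:4](=[O:8])[C:6](=[O:7])[O:9]2)cc1>>CCOc1ccc([C:2]([CH:1]=[C:4]=[O:8])=[O:9])cc1.[C-:6]#[O+:7]`

`c1cncc(-c2ccc([C:2]3=[CH:1][C:4](=[O:8])[C:6](=[O:7])[O:9]3)cc2)c1>>c1cncc(-c2ccc([C:2]([CH:1]=[C:4]=[O:8])=[O:9])cc2)c1.[C-:6]#[O+:7]`

One class holds both reactions shown: taken from left to right as drawn, either one is a loss of carbon monoxide from a furan-2,3-dione to an alpha-oxoketene.

The ethoxy member and the 3-pyridyl member share one core. On the left-hand side stands a five-membered ring of C2, C1, C4, C6 and O9, with O8 on C4, O7 on C6, one hydrogen on C1 and a benzene ring on C2. On the right-hand side, two molecules stand in its place. One is an open chain: the benzene ring and O9 on C2, then C1, then C4 with O8 at the end. The other is carbon monoxide, made up of C6 and O7.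

Two bonds are gone, O9-C6 and C6-C4, and no two atoms are bonded on the right-hand side that were unbonded on the left-hand side. Among the bonds that remain, O9-C2 rises to a double bond, C4-C1 rises to a double bond, C6-O7 rises to a triple bond, and C1-C2 drops to a single bond.

The one group that changes from member to member is the substituent on the benzene ring. On both sides of each reaction it stands para to the ring carbon bonded to C2. The ethoxy member has an ethoxy group there, bound through its oxygen. The 3-pyridyl member has a pyridine ring there, bound through a ring carbon separated from the ring nitrogen by one carbon. In both members the group sits on no atom whose bonds change and next to none: the whole benzene ring lies between it and C2.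

Structures are not part of the comparison: reactants and products are the gas-phase ones in both media; both reaction energies are defined alike: the difference between the separate, relaxed molecules of the two sides, with the left-hand side subtracted; lower means more negative or less positive, and a lower member is named only where the two differ by more than 1.0 kcal/mol; the level B3LYP-D3(BJ)/def2-SVP and electronic energy are common to the four reaction energies.

The ethoxy member's reaction energy in the gas phase amounts to 23.6 kcal/mol, the 3-pyridyl member's to 22.6 kcal/mol, 1.0 kcal/mol from each other: no lower member is named.

For the reaction energy in a conductor-like polarizable continuum model of acetonitrile the calculation returns 25.3 kcal/mol for the ethoxy member and 24.2 kcal/mol for the 3-pyridyl member; the difference comes to 1.1 kcal/mol, and the lower value belongs to the 3-pyridyl member.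

Subtracting the ethoxy member's reaction energy from the 3-pyridyl member's gives the energy of a formal exchange: the 3-pyridyl member's reaction forwards, the ethoxy member's backwards.

Putting the conductor-like model of acetonitrile in place of the gas phase shifts the ethoxy member's reaction energy by +1.7 kcal/mol and the 3-pyridyl member's by +1.6 kcal/mol: the difference goes from -1.0 kcal/mol to -1.1 kcal/mol, a change of 0.1 kcal/mol.

Within the class (341 counted pairs from 235 reactions), signs aside, the median is 1.7 kcal/mol for a reaction energy's shift and 0.4 kcal/mol for a difference's change, and 1.0 kcal/mol bounds the change in eight pairs out of ten; a lower member is named in the gas phase in 196 pairs; in the conductor-like model of acetonitrile that member stays lower in 185, gives way in 1, and the call is too close in 10; this pair was itself counted.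

Looking ahead to the next pair of this class, estimate the difference in the conductor-like model of acetonitrile by the one in the gas phase; eight times out of ten the two lie within 1.0 kcal/mol; the ranking is kept in 185 of 196 ranked pairs; the 0.4 kcal/mol of a difference compares with 1.7 kcal/mol for a reaction energy on its own: at least double; the accuracy of the continuum model is not what these counts test.

In this pair the difference changes by 0.1 kcal/mol, within the rule's 1.0 kcal/mol; no ranking can be given in the gas phase; in the conductor-like model of acetonitrile the 3-pyridyl member is the lower.

How often such an estimate holds was counted on some computed cases of the class; for further cases it may hold less often.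

B3LYP-D3(BJ)/def2-SVP puts the gas-phase reaction energies too high: on the same geometries ωB97M-V/def2-TZVP gives +15.2 kcal/mol for the ethoxy member and +14.4 kcal/mol for the 3-pyridyl member.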